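I need the bonds that are made and broken in `N#C[C@H:2]1[C:3](=O)[CH:5]=[C:1]1C(F)F>>N#C/[CH:2]=[C:1](/C(F)F)[CH:5]=[C:3]=O`. C3-C2 breaks. Nothing forms between atoms that start unbonded. C1-C2 rises to a double bond. C3-C5 rises to a double bond. C5-C1 drops to a single bond.

I read the left side next. The four-membered ring holds C1, C2, C3 and C5. C2 carries the cyano group and one hydrogen. C3 is the carbonyl carbon. C1 carries the difluoromethyl group, and C5 carries one hydrogen. Now the right side. The ring is gone. C3 has double bonds to C5 and to its oxygen, and C2 is double-bonded to C1. The stereocentre at C2 is gone too.

As drawn, from left to right, this step is an electrocyclic ring opening of a cyclobutenone to a vinylketene.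

The saddle point of this step and the minima on both sides were optimised at B3LYP-D3(BJ)/def2-SVP, in gas phase. Every other level here is a single point on those geometries. I hold them fixed from now on. So I have three questions. What does each other level do to the barrier? What does the barrier come to at each level? What is the reaction energy at each level?

I need a zero before any energy, and I fix it now: barriers are counted from the reactant at its lowest located minimum; unless something else is named they are given in electronic energy, in the gas phase, at B3LYP-D3(BJ)/def2-SVP.

I go by the names of the levels. I begin with the level whose name differs from the geometry's own in the basis set alone.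

Going from B3LYP-D3(BJ)/def2-SVP to B3LYP-D3(BJ)/def2-TZVP//B3LYP-D3(BJ)/def2-SVP, in electronic energy in the gas phase, lowers the barrier, counted from the reactant at its lowest located minimum, by 1.6 kcal/mol.

Next I change the name of the functional and the name of the basis set at once.

Going from B3LYP-D3(BJ)/def2-SVP to M06-2X/6-31G(d)//B3LYP-D3(BJ)/def2-SVP, in electronic energy in the gas phase, raises the barrier, counted from the reactant at its lowest located minimum, by 3.6 kcal/mol.

The last level has a third functional, and its basis set is the one from my opening shift.

Going from B3LYP-D3(BJ)/def2-SVP to ωB97X-D/def2-TZVP//B3LYP-D3(BJ)/def2-SVP, in electronic energy in the gas phase, raises the barrier, counted from the reactant at its lowest located minimum, by 3.9 kcal/mol.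

Now the barriers themselves, in the same order, with the geometry's own level at the head. The ring has to open over a barrier in electronic energy above the reactant at its lowest located minimum at B3LYP-D3(BJ)/def2-SVP in the gas phase that comes to 21.2 kcal/mol. With the opening single point I write down a barrier in electronic energy above the reactant at its lowest located minimum at B3LYP-D3(BJ)/def2-TZVP//B3LYP-D3(BJ)/def2-SVP in the gas phase that comes to 19.7 kcal/mol. The next single point gives a barrier in electronic energy above the reactant at its lowest located minimum at M06-2X/6-31G(d)//B3LYP-D3(BJ)/def2-SVP in the gas phase that comes to 24.9 kcal/mol. The closing one gives a barrier in electronic energy above the reactant at its lowest located minimum at ωB97X-D/def2-TZVP//B3LYP-D3(BJ)/def2-SVP in the gas phase that comes to 25.1 kcal/mol.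

Now the right side of the drawn step against the left, in the same order again. I start with a reaction energy of -14.0 kcal/mol in electronic energy between the separate, relaxed molecules of the two sides at B3LYP-D3(BJ)/def2-SVP in the gas phase. Next I note a reaction energy of -15.9 kcal/mol in electronic energy between the separate, relaxed molecules of the two sides at B3LYP-D3(BJ)/def2-TZVP//B3LYP-D3(BJ)/def2-SVP in the gas phase. Then comes a reaction energy of -10.7 kcal/mol in electronic energy between the separate, relaxed molecules of the two sides at M06-2X/6-31G(d)//B3LYP-D3(BJ)/def2-SVP in the gas phase. I close with a reaction energy of -10.0 kcal/mol in electronic energy between the separate, relaxed molecules of the two sides at ωB97X-D/def2-TZVP//B3LYP-D3(BJ)/def2-SVP in the gas phase.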